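Both sides of this step hold the same atoms, the same bonds and the same drawing, and every ring stays intact from start to end. Here is the molecule, with the named atoms marking the part that moves: `[cH:8]1[c:1]([c:5](cc(c1)Cl)[Cl:4])-[c:6]1[c:7](sc([n:9]1)NC(=O)c1c(nns1)C)[CH2:2]C`. The motion is a turn about the bond that joins two aromatic rings, by way of the flat form. Reading the drawing, a thiazole ring carries a dichlorophenyl ring through the single bond C6-C1, and that bond is the axis here. Both geometries and energies are those of OrbMol v2, which is a neural network potential. On the other side of the thiazole, at the carbon between its sulfur and N9, an amide nitrogen links to a carbonyl, and the carbonyl sits on a thiadiazole ring with a methyl group. That whole arm lies away from the axis, and I treat it as a passenger. Around C6-C1, C7 bears a methylene carbon, N9 is bare, C5 bears a chlorine and C8 bears a hydrogen. The methylene carbon belongs to an ethyl group, and H2 is one of its hydrogens. The other chlorine sits para to C1.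

The drawing leaves several things open. How far from a shared plane do the rings sit at the ends of the path? Which edge meets which as they pass? How near do the atoms on each edge get, and does the frame give way at the axis? What does the passage cost?

Shape first. The twist of one ring against the other is about 75° in the starting form, 0° at the top of the barrier and about 65° in the final form. At the top of the barrier C7 faces C8 and N9 faces C5, and the torsion C7-C6-C1-C5 measures 180° at the top of the barrier. The passage with C7 facing C5 was not computed. Everything that follows belongs to the passage with the ethyl group on the edge of C8. At the top of the barrier, where C7 meets C8, H2···H8 is down to 1.87 Å. On the edge where N9 faces C5, the closest contact at the top of the barrier is N9···Cl4 at 2.86 Å. Next comes the give in the frame. At the top of the barrier the angle C6-C1-C5 comes to 125°; it is 122° in the starting form and 122° in the final form. C6-C1 is 1.48 Å in the starting form, 1.49 Å at the top of the barrier and 1.48 Å in the final form.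

Before the energies, a note on where the figures come from. The potential imitates ωB97M-V/def2-TZVPD. Now for the cost of the whole passage. Gas-phase electronic energy is meant, counted from the starting form, unless noted. The passage takes a climb of 8.8 kcal/mol in electronic energy to the saddle point and presents a free energy barrier of 10.2 kcal/mol at 298 K (Grimme's treatment of low modes). The path started from one starting conformer. Across the whole step, the books close this way. End minus start comes to 0.1 kcal/mol in electronic energy, and the two count as level. The free energy of the step at 298 K comes to 0.0 kcal/mol.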